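What does "the barrier" mean for the step `CC(C)O[C@H:4]1[CH2:7][C:1](c2ccccc2)=[N:5]1>>CC(C)O/[CH:4]=[N:5]/[C:1](c1ccccc1)=[CH2:7]`, when one saddle point can carry several numbers?

Begin with the bonds. C7-C4 breaks, and it is the one bond drawn as lost; no new pair of atoms gets joined. C7-C1 rises to a double bond, N5-C4 rises to a double bond, and C1-N5 drops to a single bond. The atoms are easy to place. C4 bears the isopropoxy group, C1 bears the phenyl group, and C7 is the methylene carbon between them. The reactant has a four-membered ring, and the product has lost it. N5 stays bonded to both C1 and C4. The step drawn here, read from left to right, is a four-electron ring opening of a 1-azetine.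

So much can be read from the drawing. What the drawing cannot give us is a height. How high does the saddle point stand above the reactant? And how does that height respond when the energies come from another method? A barrier is a difference between two energies, so any figure for it belongs to the way those energies were obtained.

Let us settle the convention, then: unless something else is named, an energy here is an electronic energy at ωB97M-V/def2-TZVP on geometries from B3LYP-D3(BJ)/def2-SVP in the gas phase, and a barrier is counted from the reactant at its lowest located minimum. The ring opening of `CC(C)O[C@H]1CC(c2ccccc2)=N1` comes with a barrier in electronic energy above the reactant at its lowest located minimum at ωB97M-V/def2-TZVP//B3LYP-D3(BJ)/def2-SVP in the gas phase that comes to 24.2 kcal/mol.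

That figure is one of several for this saddle point. Now hold the structures and ask what the other levels say.

With the saddle point and the minima on both sides kept as optimised at B3LYP-D3(BJ)/def2-SVP, the barrier in electronic energy above the reactant at its lowest located minimum in the gas phase comes to 21.3 kcal/mol at B3LYP-D3(BJ)/def2-SVP, 20.6 kcal/mol at B3LYP-D3(BJ)/def2-TZVP, 23.6 kcal/mol at M06-2X/def2-TZVP, 24.7 kcal/mol at ωB97X-D/def2-TZVP and 24.2 kcal/mol at ωB97M-V/def2-TZVP.

You can read these against the level that produced the geometries, taking three comparisons one at a time. For the first, going from B3LYP-D3(BJ)/def2-SVP to B3LYP-D3(BJ)/def2-TZVP//B3LYP-D3(BJ)/def2-SVP, in electronic energy in the gas phase, moves the barrier, counted from the reactant at its lowest located minimum, by 0.6 kcal/mol, which counts as about the same. For the second, going from B3LYP-D3(BJ)/def2-SVP to M06-2X/def2-TZVP//B3LYP-D3(BJ)/def2-SVP, in electronic energy in the gas phase, raises the barrier, counted from the reactant at its lowest located minimum, by 2.4 kcal/mol. For the third, going from B3LYP-D3(BJ)/def2-SVP to ωB97X-D/def2-TZVP//B3LYP-D3(BJ)/def2-SVP, in electronic energy in the gas phase, raises the barrier, counted from the reactant at its lowest located minimum, by 3.5 kcal/mol.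

Where does the step lead? It ends at `C=C(/N=C/OC(C)C)c1ccccc1`. The opening shows a -14.7 kcal/mol reaction energy in electronic energy between the minima at the two ends of the path at B3LYP-D3(BJ)/def2-SVP in the gas phase. It also shows a -10.6 kcal/mol reaction energy in electronic energy between the minima at the two ends of the path at ωB97M-V/def2-TZVP//B3LYP-D3(BJ)/def2-SVP in the gas phase.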